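`c1ccc([C:2]#[N+:5][S-:4])cc1.CC/[CH:1]=[CH:7]/C`

A phenyl ring sits on C2 in the reaction as drawn, `c1ccc([C:2]#[N+:5][S-:4])cc1.CC/[CH:1]=[CH:7]/C>>CC[C@@H:1]1[S:4][N:5]=[C:2](c2ccccc2)[C@H:7]1C`; C2 is bonded to N5, which carries a positive formal charge, and N5 to S4, which carries a negative one. On the other partner an ethyl group sits on C1 and a methyl group on C7, and each of these two carbons keeps one hydrogen. Two bonds form, C2-C7 and S4-C1, C2-N5 drops from a triple to a double bond, and C7-C1 drops to a single bond. The product holds a five-membered ring.

As drawn, from left to right, this step is a 1,3-dipolar cycloaddition of a nitrile sulfide to an alkene.

Three things have to be known before anyone quotes a barrier for this step. How high is it? From which starting point is it counted? Does the figure stay the same when the energy is worked out anew on the same structures?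

A figure needs its terms stated: unless something else is named, an energy here is an electronic energy at ωB97M-V/def2-TZVP on geometries from B3LYP-D3(BJ)/def2-SVP in the gas phase and a barrier is counted from the separated molecules. The saddle point of this step carries an 11.1 kcal/mol barrier in electronic energy above the separated molecules at ωB97M-V/def2-TZVP//B3LYP-D3(BJ)/def2-SVP in the gas phase.

A sceptic asks next where that count begins. Separated molecules are one zero. The two partners can also lie together in a complex, the minimum at the reactant end of the path, and that minimum is a starting point of its own. The same saddle point carries a 17.5 kcal/mol barrier in electronic energy above the complex of the two partners at ωB97M-V/def2-TZVP//B3LYP-D3(BJ)/def2-SVP in the gas phase. How far apart do the two zeros lie at the level that built the geometries? Counted from the complex of the two partners the barrier in electronic energy at B3LYP-D3(BJ)/def2-SVP in the gas phase is 7.9 kcal/mol higher than counted from the separated molecules. The depth of the complex is no sharp number here: in a double-zeta basis close partners borrow each other's basis functions, and that lowers both the complex and the transition state by a few kcal/mol against the separated molecules.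

The third question concerns the method: what does each one give when the structures stay as they are? Level after level on the same structures (the saddle point and the minima on both sides, from B3LYP-D3(BJ)/def2-SVP), the barrier in electronic energy above the separated molecules in the gas phase reads 6.2 kcal/mol at B3LYP-D3(BJ)/def2-SVP, 16.7 kcal/mol at B3LYP/6-31G(d), 11.2 kcal/mol at M06-2X/6-311+G(d,p), 12.9 kcal/mol at ωB97X-D/def2-TZVP and 11.1 kcal/mol at ωB97M-V/def2-TZVP. A reader wary of a spread of figures wants each shift on its own, taken against the level of the geometries. Going from B3LYP-D3(BJ)/def2-SVP to B3LYP/6-31G(d)//B3LYP-D3(BJ)/def2-SVP, in electronic energy in the gas phase, raises the barrier, counted from the separated molecules, by 10.5 kcal/mol. Next, going from B3LYP-D3(BJ)/def2-SVP to M06-2X/6-311+G(d,p)//B3LYP-D3(BJ)/def2-SVP, in electronic energy in the gas phase, raises the barrier, counted from the separated molecules, by 5.0 kcal/mol. For the third shift, going from B3LYP-D3(BJ)/def2-SVP to ωB97X-D/def2-TZVP//B3LYP-D3(BJ)/def2-SVP, in electronic energy in the gas phase, raises the barrier, counted from the separated molecules, by 6.7 kcal/mol.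

Where does the step lead? Its end is the product `CC[C@@H]1SN=C(c2ccccc2)[C@H]1C`, and what remains to ask is how its energy stands against the minimum at the start of the path. The step shows a reaction energy that comes to -45.5 kcal/mol in electronic energy between the minima at the two ends of the path at ωB97M-V/def2-TZVP//B3LYP-D3(BJ)/def2-SVP in the gas phase. The path shows a reaction energy that comes to -36.1 kcal/mol in electronic energy between the minima at the two ends of the path at B3LYP-D3(BJ)/def2-SVP in the gas phase.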